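Let us start with what the forecaster had on the board: the structures, the list of bonds that change, the level, the medium and the question. It had no number from the calculation, whether energy, length or charge. Here is the step as drawn: `CCC[C:6]1=[C:5](C)[CH2:8][N:1]=[N:4][CH2:7]1>>CCC[C:6]([C:5](C)=[CH2:8])=[CH2:7].[N:1]#[N:4]`. The step drawn here, read from left to right, is a retro-Diels-Alder loss of dinitrogen from a 3,6-dihydropyridazine to a diene.

Let us walk round the ring. Six atoms make it up: C5, C6, C7, N4, N1 and C8. C5 and C6 share the carbon-carbon double bond, with a methyl group on C5 and a propyl group on C6. N1 and N4 share the nitrogen-nitrogen double bond. C7 joins C6 to N4, and C8 joins C5 to N1. Two bonds break, C8-N1 and C7-N4. C8-C5 rises to a double bond, C6-C7 rises to a double bond, and C5-C6 drops to a single bond. N1 and N4 leave as dinitrogen, with a triple bond between them as drawn. Right of the arrow we have two molecules: dinitrogen, and a diene that carries the methyl and propyl groups on its two inner carbons.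

Now the forecaster's thinking. The forecaster reasoned that both alkyl groups were remote from the breaking bonds. It argued that they should perturb the two halves of the ring almost equally, and that the two carbon-nitrogen bonds would stretch to very similar lengths. The forecaster expected the step to release a great deal of energy on account of the stability of dinitrogen. It thought the nitrogen fragment could depart after limited stretching of the carbon-nitrogen bonds. It concluded that the transition state should lie early on the path. The forecaster judged a ring of this kind to be thermally fragile. It reasoned that splitting one molecule into two should help the barrier along, and it guessed a figure on that footing.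

We turn to the calculated geometry, one side of the ring at a time. On the C8 side the optimised path takes us from C8-N1 at 1.50 Å at the reactant end of the path to C8-N1 at 1.85 Å at the transition state. The forecast of 2.11 Å for C8-N1 is 0.26 Å longer than the calculated value. Then, on the C7 side, we find C7-N4 at 1.50 Å at the reactant end of the path and C7-N4 at 1.83 Å at the transition state. The forecast of 2.13 Å for C7-N4 is 0.30 Å longer than the calculated value.

We fix our terms for the next question: by bond order is meant the Wiberg bond order in the IAO basis, by charge the IAO charge, at B3LYP-D3(BJ)/def2-SVP. The two carbon-nitrogen contacts carry a C8-N1 bond order of 0.58 at the transition state and a C7-N4 bond order of 0.59. In the carbon frame we find a C8-C5 bond order of 1.28, a C6-C7 bond order of 1.28 and a C5-C6 bond order of 1.50. The departing nitrogen pair has an N4-N1 bond order of 2.35. C8-N1 has covered 40% of the way to its product bond order, and C7-N4 has covered 39% of the way to its product bond order. The two breaking bonds have made 40% of their change in bond order on average. On position along the path, the blind forecast that the transition state would be early holds: this is an early transition state.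

What about the motion across the crest? The path runs in one stage, and along the path C8-N1 and C7-N4 change together. The calculation assigns the crossing a single imaginary frequency of 551i cm-1; of the stretching of the two breaking bonds in the imaginary mode, C8-N1 makes up 50%.

That leaves the energies, and we settle the convention: what follows is free energy (low modes after Grimme, 1 atm) at ωB97M-V/def2-TZVP on geometries from B3LYP-D3(BJ)/def2-SVP in the gas phase wherever nothing else is named, with each barrier counted from the reactant at its lowest located minimum. For the whole step the calculation gives a -49.7 kcal/mol reaction energy in free energy (low modes after Grimme, 1 atm) between the separate, relaxed molecules of the two sides at ωB97M-V/def2-TZVP//B3LYP-D3(BJ)/def2-SVP in the gas phase. The climb to the crest comes out as a 12.6 kcal/mol barrier in free energy (low modes after Grimme, 1 atm) above the reactant at its lowest located minimum at ωB97M-V/def2-TZVP//B3LYP-D3(BJ)/def2-SVP in the gas phase. The blind forecast of 24.0 kcal/mol for the barrier in free energy (low modes after Grimme, 1 atm) above the reactant at its lowest located minimum at ωB97M-V/def2-TZVP//B3LYP-D3(BJ)/def2-SVP in the gas phase lies 11.4 kcal/mol over the calculated value.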